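A: How high is the barrier between this aryl radical and its allyl group? `C(c1cc(C#N)[c:7]c(c1O)N(C[CH:9]=[CH2:6])C(c1nn[nH]n1)=O)(=O)CC>>n1[nH]nc(n1)C(=O)N1C[CH:9][CH2:6][c:7]2c(C#N)cc(C(CC)=O)c(O)c21`

B: Which atoms carry the change?

A: C7 is the radical carbon of the aromatic ring, and C6 is the terminal methylene carbon of the allyl group. C6-C7 forms.

B: What must change in the allyl group?

A: C6-C9 becomes a single bond, and the product carries its radical on C9. In kind, the step is a six-membered ring closure by an aryl radical on an allyl group.

B: What stands next to C7?

A: One ring neighbour of C7 bears the cyano group. The other bears the nitrogen that holds the allyl group and the tetrazole carbonyl group. The same ring also carries a hydroxyl group and a propanoyl group.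

B: How long are the two bonds at the transition state?

A: The transition state shows C6-C7 measuring 2.40 Å at the saddle and C6-C9 at 1.34 Å at the transition state. The drawn double bond of the reactant appears as C6-C9 at 1.32 Å at the start of the path. On the other side of the step stand C6-C7 at 1.51 Å at the path's end and C6-C9 at 1.49 Å at the end of the path.

B: And the energy of the ring closure?

A: Here, gas-phase electronic energy is meant, measured from the minimum at the start of the path. Behind the energies and coordinates stands a neural network potential named OrbMol v2. For the closure, the calculation shows a 1.5 kcal/mol barrier. A single starting conformer lies behind the barrier.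

B: And the balance of the whole step?

A: That comes to a -42.5 kcal/mol reaction energy, between the minima at either end. The potential was built to copy ωB97M-V in def2-TZVPD.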